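All there is to go on at the start is the reaction as drawn: `COC(OC)[C:2](=[O:4])[CH:9]=[C:5]=[O:1].C[C:6]#[C:10]C>>COC(OC)[c:2]1[o:4][c:6](C)[c:10](C)[c:5](=[O:1])[cH:9]1`. The forecaster reasoned that C5 should be the electrophilic centre, because its cumulated oxygen would polarise it. The step drawn here, read from left to right, is a [4+2] cycloaddition of an alpha-oxoketene with an alkyne to a 4H-pyran-4-one. Partner A is `COC(OC)[C:2](=[O:4])[CH:9]=[C:5]=[O:1]`, which bears O1, C2, O4, C5 and C9, and partner B is `C[C:6]#[C:10]C`, which bears C6 and C10.

What can be read off the drawing alone? O4-C6 and C5-C10 are the two bonds that form. The product as drawn holds a six-membered ring. O1 stays attached to C5 and ends up as the ring carbonyl oxygen. Partner B carries one methyl group on C6 and one on C10.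

What would somebody with only these structures conclude? The forecaster pictured the transition state as ruled by an alkyne carbon closing on C5. It expected the contact at O4-C6 to stay wider, since the carbonyl oxygen should be the less reactive end. The forecaster judged the two methyl groups of partner B to offer only mild donation. It reasoned that partner A would also have to give up part of its conjugation in the forming ring. Both costs should show in the barrier, and the forecaster argued that the gain of the finished ring would arrive too late to help. From the two contacts it concluded that the transition state should sit at a central position on the path, neither close to the reactants nor close to the product.

Before any energy can mean anything, its reference has to be fixed. Barriers are counted from the complex of the two partners; unless something else is named they are given in electronic energy, in the gas phase, at ωB97M-V/def2-TZVP//B3LYP-D3(BJ)/def2-SVP.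

What separates the two ends of the path? The calculated path has a reaction energy of -50.1 kcal/mol in electronic energy between the minima at the two ends of the path at ωB97M-V/def2-TZVP//B3LYP-D3(BJ)/def2-SVP in the gas phase. And how high is the pass on the way there? The calculation gives a 27.5 kcal/mol barrier in electronic energy above the complex of the two partners at ωB97M-V/def2-TZVP//B3LYP-D3(BJ)/def2-SVP in the gas phase. The blind forecast of 27.0 kcal/mol for the barrier in electronic energy above the complex of the two partners at ωB97M-V/def2-TZVP//B3LYP-D3(BJ)/def2-SVP in the gas phase came out 0.5 kcal/mol too low, which counts as a hit.

The next thing to know is the geometry. How close has C10 come to C5? The optimised structure has C5-C10 at 1.94 Å at the transition state. The forecast of 2.15 Å for C5-C10 came out 0.21 Å too long.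

And the oxygen end? The same structure has O4-C6 at 2.35 Å. The forecast of 2.45 Å for O4-C6 came out 0.10 Å too long, which counts as a hit.

A distance needs a yardstick. The finished bonds supply it: C5-C10 at 1.48 Å at the product end of the path and O4-C6 at 1.37 Å.

Distances still leave a question open: how much bonding is there, and how much charge has moved? By bond order is meant the Wiberg bond order in the IAO basis, by charge the IAO charge, at B3LYP-D3(BJ)/def2-SVP. Between the molecules, partner A has taken up 0.27 e of charge at the transition state, and partner B has given up 0.27 e of charge at the transition state.

What of the bonds already present? The saddle point shows a C2-C9 bond order of 1.25 at the transition state, an O4-C2 bond order of 1.62 and a C9-C5 bond order of 1.40. Beside them stand a C6-C10 bond order of 2.33 and a C5-O1 bond order of 1.87.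

And the two new bonds? The structure carries a C5-C10 bond order of 0.43 and an O4-C6 bond order of 0.12. Measured against the whole path, C5-C10 stands at 41% of its change in bond order, and O4-C6 stands at 12% of its change in bond order. On average the two forming bonds stand at 26% of their change in bond order. The blind forecast that the transition state would be central does not hold: this is an early transition state.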